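In `C1CC[CH:8]=[N+:4]([O-:2])C1.COCC[C:1]#[CH:5]>>COCC[C:1]1=[CH:5][O:2][N:4]2CCCC[C@H:8]21`, two bonds have to be made, C8-C1 and O2-C5, and the drawing shows none that has to be broken outright. C8-N4 drops to a single bond, and C1-C5, a triple bond on the left, stands as a double bond on the right. The step drawn here, read from left to right, is a 1,3-dipolar cycloaddition of a nitrone to an alkyne. The nitrone `[O-:2][N+:4]1=[CH:8]CCCC1` is a six-membered ring that holds N4, with a formal positive charge, double-bonded to C8 and single-bonded to O2, which has a formal negative charge. The alkyne `[CH:5]#[C:1]CCOC` is terminal: C5 carries hydrogen, and C1 carries a two-carbon chain that ends in a methoxy group. The product `COCC[C:1]1=[CH:5][O:2][N:4]2CCCC[C@@H:8]12` has the six-membered ring and a new five-membered ring of C1, C5, O2, N4 and C8, and the two rings share C8-N4.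

At the saddle point the reacting atoms form a ring of five atoms. This saddle point and the minima on both sides were optimised at B3LYP-D3(BJ)/def2-SVP, and every other level named next is a single point on those structures. How high is the saddle point, how much energy does the step release, and how far do these numbers differ from level to level? Unless the sentence names something else, read every energy as electronic energy at B3LYP-D3(BJ)/def2-SVP in the gas phase and every barrier as measured from the separated molecules. For the step as drawn, the calculation arrives at a barrier of 7.9 kcal/mol at B3LYP-D3(BJ)/def2-SVP in the gas phase, in electronic energy, above the separated molecules. The product side of the path comes with a reaction energy of -46.8 kcal/mol at B3LYP-D3(BJ)/def2-SVP in the gas phase, in electronic energy, between the separate, relaxed molecules of the two sides.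

The basis set is the next thing to change, with the functional kept, and this single point yields a barrier of 7.4 kcal/mol at B3LYP-D3(BJ)/6-31G(d)//B3LYP-D3(BJ)/def2-SVP in the gas phase, in electronic energy, above the separated molecules. The product side now comes with a reaction energy of -47.6 kcal/mol at B3LYP-D3(BJ)/6-31G(d)//B3LYP-D3(BJ)/def2-SVP in the gas phase, in electronic energy, between the separate, relaxed molecules of the two sides. Going from B3LYP-D3(BJ)/def2-SVP to B3LYP-D3(BJ)/6-31G(d)//B3LYP-D3(BJ)/def2-SVP, in electronic energy in the gas phase, moves the barrier, counted from the separated molecules, by 0.5 kcal/mol: the two values count as about the same.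

The next single point changes functional and basis set in one move and brings a barrier of 11.5 kcal/mol at PBE0-D3(BJ)/def2-TZVP//B3LYP-D3(BJ)/def2-SVP in the gas phase, in electronic energy, above the separated molecules. For the closed ring, the calculation there arrives at a reaction energy of -45.9 kcal/mol at PBE0-D3(BJ)/def2-TZVP//B3LYP-D3(BJ)/def2-SVP in the gas phase, in electronic energy, between the separate, relaxed molecules of the two sides. Going from B3LYP-D3(BJ)/def2-SVP to PBE0-D3(BJ)/def2-TZVP//B3LYP-D3(BJ)/def2-SVP, in electronic energy in the gas phase, raises the barrier, counted from the separated molecules, by 3.6 kcal/mol.

The final single point keeps that basis set, takes another functional and brings a barrier of 13.3 kcal/mol at ωB97M-V/def2-TZVP//B3LYP-D3(BJ)/def2-SVP in the gas phase, in electronic energy, above the separated molecules. Its product side comes with a reaction energy of -45.4 kcal/mol at ωB97M-V/def2-TZVP//B3LYP-D3(BJ)/def2-SVP in the gas phase, in electronic energy, between the separate, relaxed molecules of the two sides. Going from B3LYP-D3(BJ)/def2-SVP to ωB97M-V/def2-TZVP//B3LYP-D3(BJ)/def2-SVP, in electronic energy in the gas phase, raises the barrier, counted from the separated molecules, by 5.4 kcal/mol.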